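In `CC(C)[C:4](=[O:9])/[CH:5]=[CH:7]\[O:8][Si:1](C)(C)C>>CC(C)/[C:4]([O:9][Si:1](C)(C)C)=[CH:5]/[CH:7]=[O:8]` the carbon C4 bears an isopropyl group and a carbonyl oxygen, O9, and the oxygen O8 bears a trimethylsilyl group through Si1. The step drawn here, read from left to right, is a 1,5-shift of a silyl group between the two oxygens of a silyl enol ether of a 1,3-dicarbonyl compound. The two molecules are isomers, and every atom in both is formally neutral as drawn. The reactant is a ketone whose carbonyl carbon C4 is joined to the isopropyl group on one side and to C5 on the other. C5 and C7 each carry one hydrogen and are joined by a double bond, across which C4 and O8 stand cis as drawn. C7 also bears O8, and O8 is joined to Si1, which carries three methyl groups. The chain O9, C4, C5, C7, O8 links the two oxygens through three carbons, and O9 is bonded to C4 alone. At silicon, the O9-Si1 bond forms and the O8-Si1 bond breaks, and Si1 keeps its three methyl groups. Along the chain, C4-C5 rises to a double bond and C5-C7 drops to a single bond. O9-C4 drops to a single bond, and C7-O8 rises to a double bond. The isopropyl group remains on C4, and one hydrogen remains on each of C5 and C7. In the product, C7 is an aldehyde carbon, bearing its hydrogen and the doubly bonded O8, and C4 bears the isopropyl group, the silylated oxygen O9 and a double bond to C5. Across that new double bond, O9 and C7 stand cis as drawn. Counted from the reactant at its lowest located minimum; in this class one molecule passes through the saddle point; all at B3LYP-D3(BJ)/def2-SVP, geometries and harmonic frequencies too, as an ideal gas at 298.15 K and 1 atm. Added here are the changes in zero-point energy and thermal enthalpy and the entropy term, which is minus the temperature times the change in entropy. 10.7 kcal/mol in electronic energy, 12.8 kcal/mol in free energy: a correction of +2.1 kcal/mol. By itself the entropy term is +2.8 kcal/mol: on one molecule's way to the saddle point, translation and nearly all rotation stay as they were. Over 106 counted reactions of the class: a median of +1.2 kcal/mol, +0.4 kcal/mol to +2.2 kcal/mol for four in five; here it lies inside that range. For a further reaction of the class: its electronic barrier plus 1.2 kcal/mol, margin 1.0 kcal/mol: enough in at least four of five counted reactions. Here: 11.9 kcal/mol by the sum, 12.8 kcal/mol by the calculation: 0.9 kcal/mol apart, inside the margin.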